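I start with what is drawn. The nitrile oxide `Clc1cccc([C:9]#[N+:5][O-:2])c1` has three reacting atoms in a row: C9, N5 and O2. C9 carries the chlorophenyl ring. N5 has the formal positive charge and O2 the formal negative one. The alkyne `COC[C:6]#[CH:7]` has two reacting atoms, C6 and C7. C6 carries the methoxymethyl group. C7 carries only a hydrogen. So two ends of one molecule meet two ends of the other, and I see two ways to pair them.

I write the substituted carbon at oxygen path down as `Clc1cccc([C:9]#[N+:5][O-:2])c1.COC[C:6]#[CH:7]>>COC[c:6]1[o:2][n:5][c:9](-c2cccc(Cl)c2)[cH:7]1`. Here C9-C7 forms and O2-C6 forms. The methoxymethyl group ends up on the ring carbon next to O2.

I write the substituted carbon at carbon path down as `Clc1cccc([C:9]#[N+:5][O-:2])c1.COC[C:6]#[CH:7]>>COC[c:6]1[c:9](-c2cccc(Cl)c2)[n:5][o:2][cH:7]1`. Here C9-C6 forms and O2-C7 forms. The methoxymethyl group ends up on the ring carbon next to C9, beside the chlorophenyl ring.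

Either way, two new bonds close a five-membered ring. The same atoms stand in both rings, and only the pairing differs.

What should the structures lead one to expect? The forecaster reasoned that the chlorophenyl ring and the methoxymethyl group would come into close contact if C9 met C6. It thought that the small oxygen end would tolerate the substituted carbon. It also expected C7 to carry the larger orbital coefficient. The forecaster pictured C9 as the more reactive end of the dipole, and it pictured the strongest bonding between C9 and C7. The forecaster expected that the substituted carbon at oxygen path would have the lower barrier. The forecaster reasoned that the small alkyne substituent would keep the gap clear but limited.

Now the barriers. Energies are given in electronic energy at ωB97M-V/def2-TZVP//B3LYP-D3(BJ)/def2-SVP in the gas phase and a barrier is counted from the separated molecules, unless something else is named. The blind forecast that the substituted carbon at oxygen path would have the lower barrier holds: the barrier in electronic energy above the separated molecules at ωB97M-V/def2-TZVP//B3LYP-D3(BJ)/def2-SVP in the gas phase on the substituted carbon at carbon path, 14.0 kcal/mol, is higher than that on the substituted carbon at oxygen path, 12.9 kcal/mol. As for the size of the gap, the blind forecast of 2.5 kcal/mol for the gap by which the substituted carbon at oxygen path would lie below the other, both barriers taken in electronic energy above the separated molecules at ωB97M-V/def2-TZVP//B3LYP-D3(BJ)/def2-SVP in the gas phase, came out 1.4 kcal/mol too large, which counts as a hit.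

I commit to the verdict next. In the calculation, the substituted carbon at oxygen path is favoured over the substituted carbon at carbon path, of the paths computed. The computed gap is this: the barrier in electronic energy above the separated molecules at ωB97M-V/def2-TZVP//B3LYP-D3(BJ)/def2-SVP in the gas phase of the substituted carbon at carbon path lies 1.1 kcal/mol above that of the substituted carbon at oxygen path.

Now I want the geometry at each saddle point, and how far each bond has come. Bond orders are Wiberg bond orders in the IAO basis, at B3LYP-D3(BJ)/def2-SVP.

I begin with the substituted carbon at oxygen path. The optimised structure has C9-C7 at 2.21 Å and O2-C6 at 2.38 Å at the transition state of the substituted carbon at oxygen path. It comes with a synchronicity of 0.82 at the transition state of the substituted carbon at oxygen path. On average the two forming bonds stand at 19% of their change in bond order at the transition state of the substituted carbon at oxygen path.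

Then the substituted carbon at carbon path. Its optimised structure has C9-C6 at 2.26 Å and O2-C7 at 2.25 Å at the transition state of the substituted carbon at carbon path. It comes with a synchronicity of 0.95 at the transition state of the substituted carbon at carbon path. On average the two forming bonds stand at 20% of their change in bond order at the transition state of the substituted carbon at carbon path. At the transition state of the substituted carbon at carbon path, C9-C6 and O2-C7 are about equally far along.

Now I set the two side by side, one question at a time. Where does each saddle point stand on its path? The transition state is early in both paths. How far have the new bonds come? The mean share of their change in bond order that the two forming bonds have made at the transition state of the substituted carbon at oxygen path, 19%, and that at the transition state of the substituted carbon at carbon path, 20%, are about the same. How evenly do they form? The synchronicity at the transition state of the substituted carbon at carbon path, 0.95, is larger than that at the transition state of the substituted carbon at oxygen path, 0.82.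

What about the two products? In the calculation, the reaction energy in electronic energy between the separate, relaxed molecules of the two sides at ωB97M-V/def2-TZVP//B3LYP-D3(BJ)/def2-SVP in the gas phase on the substituted carbon at oxygen path, -86.7 kcal/mol, and that on the substituted carbon at carbon path, -85.8 kcal/mol, are about the same.

One last look at the two barriers. The barrier in electronic energy above the separated molecules at B3LYP-D3(BJ)/def2-SVP in the gas phase on the substituted carbon at oxygen path, 8.7 kcal/mol, and that on the substituted carbon at carbon path, 9.7 kcal/mol, are about the same.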